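The nitrone `C1CC[CH:1]=[N+:6]([O-:3])C1` is a six-membered ring that holds one nitrogen, N6. N6 carries the formal positive charge and is double-bonded to C1, which bears one hydrogen and joins a ring methylene. O3 sits on N6 and carries the formal negative charge. The partner `C/[CH:4]=[CH:8]\C(F)(F)F` is an alkene, drawn cis, with a methyl group on C4 and a trifluoromethyl group on C8. The nitrone offers two ends, C1 and O3, to the two alkene carbons.

Which end meets which carbon? Two bonds form on every path, and there are two ways to pair them. One pairing makes O3-C4 and C1-C8, the methyl-bearing carbon at oxygen, drawn as `C1CC[CH:1]=[N+:6]([O-:3])C1.C/[CH:4]=[CH:8]\C(F)(F)F>>C[C@H:4]1[O:3][N:6]2CCCC[C@H:1]2[C@H:8]1C(F)(F)F`. The other makes C1-C4 and O3-C8, the methyl-bearing carbon at carbon, drawn as `C1CC[CH:1]=[N+:6]([O-:3])C1.C/[CH:4]=[CH:8]\C(F)(F)F>>C[C@H:4]1[C@H:1]2CCCC[N:6]2[O:3][C@H:8]1C(F)(F)F`. On either pairing, C1-N6 drops to a single bond and C4-C8 drops to a single bond. Each pairing comes in an endo and an exo form, named by the methyl group, and that makes four paths. The oxygen pairing ends in `C[C@H]1ON2CCCC[C@H]2[C@H]1C(F)(F)F` as endo and `C[C@@H]1ON2CCCC[C@H]2[C@@H]1C(F)(F)F` as exo. The carbon pairing ends in `C[C@H]1[C@H]2CCCCN2O[C@H]1C(F)(F)F` as endo and `C[C@@H]1[C@H]2CCCCN2O[C@@H]1C(F)(F)F` as exo.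

How would the four barriers line up? The forecaster reasoned that the trifluoromethyl group would drain electron density from the alkene. It reasoned that the nitrone oxygen would reach for C4 and that C1 would pair with C8. Oxygen on C8 should be a poorer match, and the forecaster expected that the oxygen pairing would have the lower barriers. The forecaster thought that the endo approach would tuck both cis groups over the nitrone ring. No stabilising contact should pay for that, and the forecaster judged that the exo form would be lower in energy for each pairing. It expected the penalty for endo to exceed the penalty for the poorer pairing. The forecaster expected that the exo form of the oxygen pairing would have the lowest barrier, that the exo form of the carbon pairing would come next, that the endo form of the oxygen pairing would come third and that the endo form of the carbon pairing would have the highest.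

Unless something else is named, barriers are counted from the separated molecules and given in electronic energy, in the gas phase, at ωB97M-V/def2-TZVP//B3LYP-D3(BJ)/def2-SVP. The blind forecast that the barriers would rise in the order the exo methyl-bearing carbon at oxygen path, the exo methyl-bearing carbon at carbon path, the endo methyl-bearing carbon at oxygen path and the endo methyl-bearing carbon at carbon path does not hold: in rising order of the barrier in electronic energy above the separated molecules at ωB97M-V/def2-TZVP//B3LYP-D3(BJ)/def2-SVP in the gas phase: the exo methyl-bearing carbon at oxygen path, 4.3 kcal/mol; the endo methyl-bearing carbon at oxygen path, 8.9 kcal/mol; the endo methyl-bearing carbon at carbon path, 13.2 kcal/mol, and the exo methyl-bearing carbon at carbon path, 13.3 kcal/mol, about the same.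

Now the endo and exo forms of the oxygen pairing, side by side. The exo methyl-bearing carbon at oxygen path is favoured over the endo methyl-bearing carbon at oxygen path, of the paths computed. The barrier in electronic energy above the separated molecules at ωB97M-V/def2-TZVP//B3LYP-D3(BJ)/def2-SVP in the gas phase of the exo methyl-bearing carbon at oxygen path lies 4.6 kcal/mol below that of the endo methyl-bearing carbon at oxygen path. Against the endo form of the carbon pairing, the barrier in electronic energy above the separated molecules at ωB97M-V/def2-TZVP//B3LYP-D3(BJ)/def2-SVP in the gas phase of the exo methyl-bearing carbon at oxygen path lies 8.9 kcal/mol below that of the endo methyl-bearing carbon at carbon path. Against the exo form of the carbon pairing, the barrier in electronic energy above the separated molecules at ωB97M-V/def2-TZVP//B3LYP-D3(BJ)/def2-SVP in the gas phase of the exo methyl-bearing carbon at oxygen path lies 9.0 kcal/mol below that of the exo methyl-bearing carbon at carbon path.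

The charges are IAO charges and the bond orders are of Wiberg's kind, in the IAO basis, at B3LYP-D3(BJ)/def2-SVP. How far have the forming bonds come at each transition state? On average the two forming bonds stand at 45% of their change in bond order at the transition state of the endo methyl-bearing carbon at oxygen path, and the transition state of the endo methyl-bearing carbon at oxygen path is central. On average the two forming bonds stand at 45% of their change in bond order at the transition state of the endo methyl-bearing carbon at carbon path, and the transition state of the endo methyl-bearing carbon at carbon path is central. On average the two forming bonds stand at 38% of their change in bond order at the transition state of the exo methyl-bearing carbon at carbon path, and the transition state of the exo methyl-bearing carbon at carbon path is early. On average the two forming bonds stand at 38% of their change in bond order at the transition state of the exo methyl-bearing carbon at oxygen path, and the transition state of the exo methyl-bearing carbon at oxygen path is early.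

What of the balance between the two forming bonds? The endo forms show a synchronicity of 0.91 at the transition state of the endo methyl-bearing carbon at oxygen path and a synchronicity of 0.92 at the transition state of the endo methyl-bearing carbon at carbon path. The exo forms show a synchronicity of 0.90 at the transition state of the exo methyl-bearing carbon at carbon path and a synchronicity of 0.93 at the transition state of the exo methyl-bearing carbon at oxygen path.

Next comes the carbon that bears the trifluoromethyl group. The oxygen pairing has C8 with a charge of -0.30 e at the transition state of the endo methyl-bearing carbon at oxygen path and C8 with a charge of -0.29 e at the transition state of the exo methyl-bearing carbon at oxygen path. The carbon pairing has C8 with a charge of -0.13 e at the transition state of the endo methyl-bearing carbon at carbon path and C8 with a charge of -0.15 e at the transition state of the exo methyl-bearing carbon at carbon path.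

Now the reaction energies. In rising order of the reaction energy in electronic energy between the separate, relaxed molecules of the two sides at ωB97M-V/def2-TZVP//B3LYP-D3(BJ)/def2-SVP in the gas phase: the exo methyl-bearing carbon at oxygen path, -38.0 kcal/mol, and the endo methyl-bearing carbon at oxygen path, -37.3 kcal/mol, about the same; the endo methyl-bearing carbon at carbon path, -35.2 kcal/mol, and the exo methyl-bearing carbon at carbon path, -34.5 kcal/mol, about the same. Does the reaction energy go along with the barrier here? Among the four paths, in every pair that differs in both, the lower barrier in electronic energy above the separated molecules at ωB97M-V/def2-TZVP//B3LYP-D3(BJ)/def2-SVP in the gas phase goes with the lower reaction energy between the separate, relaxed molecules of the two sides; in one further pair the barrier differs though the reaction energy does not.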